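Which ring of atoms carries the bond changes, and what can be said of it before any energy is in hand? The structures of the step are the place to start: `Br[C:1](=[CH2:2])[CH:6]=[O:9].C[C:3](c1ccc(F)cc1)=[CH2:8]>>C[C@@:3]1(c2ccc(F)cc2)[CH2:2][C:1](Br)=[CH:6][O:9][CH2:8]1`. Walk round from the oxygen: O9, C6, C1, C2, C3, C8, and back to O9. At the saddle point these reacting atoms form a ring of six atoms, and its shape is endo, with methyl as the reference group. Two bonds form, C2-C3 and O9-C8. C1-C6 rises to a double bond. C2-C1 drops to a single bond, C6-O9 drops to a single bond, and C3-C8 drops to a single bond. The step drawn here, read from left to right, is a hetero-Diels-Alder reaction of a heterodiene with an alkene.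

A sceptic next asks where the saddle point comes from. The saddle point and the minima on both sides were optimised at B3LYP-D3(BJ)/def2-SVP, and every other level here is a single point on those geometries. How high is the barrier at that level? And how far does the number differ at each other level?

The setting, unless another is named: electronic energy, B3LYP-D3(BJ)/def2-SVP, the gas phase, with a barrier measured from the separated molecules. For the height, the calculation gives a 19.5 kcal/mol barrier above the separated molecules, in electronic energy at B3LYP-D3(BJ)/def2-SVP in the gas phase. The step as a whole comes with a reaction energy that comes to -28.3 kcal/mol between the separate, relaxed molecules of the two sides, in electronic energy at B3LYP-D3(BJ)/def2-SVP in the gas phase.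

What is the answer when only the basis set changes? The calculation has a 23.8 kcal/mol barrier above the separated molecules, in electronic energy at B3LYP-D3(BJ)/def2-TZVP//B3LYP-D3(BJ)/def2-SVP in the gas phase. For the two sides of the step it has a reaction energy that comes to -20.8 kcal/mol between the separate, relaxed molecules of the two sides, in electronic energy at B3LYP-D3(BJ)/def2-TZVP//B3LYP-D3(BJ)/def2-SVP in the gas phase. And the shift? From B3LYP-D3(BJ)/def2-SVP to B3LYP-D3(BJ)/def2-TZVP//B3LYP-D3(BJ)/def2-SVP the barrier, counted from the separated molecules, rises by 4.3 kcal/mol; both barriers are in electronic energy in the gas phase.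

Now one basis set under two functionals, beginning with B3LYP/6-31G(d). Here the step has a 28.8 kcal/mol barrier above the separated molecules, in electronic energy at B3LYP/6-31G(d)//B3LYP-D3(BJ)/def2-SVP in the gas phase. Its two sides are separated by a reaction energy that comes to -18.4 kcal/mol between the separate, relaxed molecules of the two sides, in electronic energy at B3LYP/6-31G(d)//B3LYP-D3(BJ)/def2-SVP in the gas phase. What is the shift? From B3LYP-D3(BJ)/def2-SVP to B3LYP/6-31G(d)//B3LYP-D3(BJ)/def2-SVP the barrier, counted from the separated molecules, rises by 9.3 kcal/mol; both barriers are in electronic energy in the gas phase.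

The partner level is M06-2X/6-31G(d). The step there has a 22.4 kcal/mol barrier above the separated molecules, in electronic energy at M06-2X/6-31G(d)//B3LYP-D3(BJ)/def2-SVP in the gas phase. Between its two sides stands a reaction energy that comes to -34.2 kcal/mol between the separate, relaxed molecules of the two sides, in electronic energy at M06-2X/6-31G(d)//B3LYP-D3(BJ)/def2-SVP in the gas phase. Again, what is the shift? From B3LYP-D3(BJ)/def2-SVP to M06-2X/6-31G(d)//B3LYP-D3(BJ)/def2-SVP the barrier, counted from the separated molecules, rises by 2.9 kcal/mol; both barriers are in electronic energy in the gas phase.

Two levels remain, and ωB97X-D/def2-TZVP comes next. The calculation arrives at a 27.7 kcal/mol barrier above the separated molecules, in electronic energy at ωB97X-D/def2-TZVP//B3LYP-D3(BJ)/def2-SVP in the gas phase. Across the step there is a reaction energy that comes to -27.5 kcal/mol between the separate, relaxed molecules of the two sides, in electronic energy at ωB97X-D/def2-TZVP//B3LYP-D3(BJ)/def2-SVP in the gas phase. The shift must be stated here too: from B3LYP-D3(BJ)/def2-SVP to ωB97X-D/def2-TZVP//B3LYP-D3(BJ)/def2-SVP the barrier, counted from the separated molecules, rises by 8.2 kcal/mol; both barriers are in electronic energy in the gas phase.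

That leaves ωB97M-V/def2-TZVP. This one brings a 26.5 kcal/mol barrier above the separated molecules, in electronic energy at ωB97M-V/def2-TZVP//B3LYP-D3(BJ)/def2-SVP in the gas phase. For the two sides it brings a reaction energy that comes to -28.9 kcal/mol between the separate, relaxed molecules of the two sides, in electronic energy at ωB97M-V/def2-TZVP//B3LYP-D3(BJ)/def2-SVP in the gas phase. One question is still open, the last shift: from B3LYP-D3(BJ)/def2-SVP to ωB97M-V/def2-TZVP//B3LYP-D3(BJ)/def2-SVP the barrier, counted from the separated molecules, rises by 7.0 kcal/mol; both barriers are in electronic energy in the gas phase.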